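On seeing `C[C:7](=[O:5])[SiH2:6]c1cccc(Cl)c1>>C[C:7][O:5][SiH2:6]c1cccc(Cl)c1`, the forecaster thought of one unimolecular move, with silicon travelling from carbon to oxygen inside a single molecule.

The step drawn here, read from left to right, is a 1,2-shift of silicon from carbon to oxygen in an acylsilane.

In the drawn reactant C7 is a carbonyl carbon: it carries a methyl group, a double bond to O5 and a single bond to Si6. Si6 carries two hydrogens and a benzene ring with chlorine in the meta position. O5 is bonded to C7 alone. In the drawn product O5 links C7 and Si6, while C7 has the methyl group and O5 as its only partners, so it is left as a divalent carbon. The new bond is Si6-O5, the bond that breaks is Si6-C7, and C7-O5 drops to a single bond. Silicon has its two hydrogens and its ring on both sides.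

The forecaster pictured silicon bridging C7 and O5 in a three-membered arrangement along the way. It reasoned that the strong affinity of silicon for oxygen would drive the shift and repay part of the cost. The forecaster argued that trading a carbonyl for a divalent carbon should be expensive all the same. Substituents were expected to matter little. The methyl group on C7 should give weak donation to the divalent centre. The aryl group and its chlorine should make silicon a touch more electrophilic, but that effect should stay small. It judged that no strong anionic or photochemical assistance would be at hand, so the shift should not come cheaply. The forecaster inferred from that cost a saddle point resembling the product. Si6-C7 should be clearly lengthened there, with Si6-O5 expected to be already short in a tight three-membered geometry. The forecaster concluded that the transition state should lie late.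

One convention governs the energies: barriers are counted from the reactant at its lowest located minimum; unless something else is named they are given in electronic energy, in the gas phase, at M06-2X/def2-TZVP//B3LYP-D3(BJ)/def2-SVP. The step as drawn carries a 25.6 kcal/mol reaction energy in electronic energy between the separate, relaxed molecules of the two sides at M06-2X/def2-TZVP//B3LYP-D3(BJ)/def2-SVP in the gas phase. For the climb to the saddle point, keeping the structures of the saddle point and of the minima on both sides as B3LYP-D3(BJ)/def2-SVP gave them, the barrier in electronic energy above the reactant at its lowest located minimum in the gas phase is 34.9 kcal/mol at B3LYP-D3(BJ)/def2-SVP, 32.1 kcal/mol at B3LYP/6-31G(d), 32.7 kcal/mol at B3LYP-D3(BJ)/6-31G(d), 30.3 kcal/mol at PBE0-D3(BJ)/def2-TZVP and 27.3 kcal/mol at M06-2X/def2-TZVP. The blind forecast of 29.0 kcal/mol for the barrier in electronic energy above the reactant at its lowest located minimum at M06-2X/def2-TZVP//B3LYP-D3(BJ)/def2-SVP in the gas phase was 1.7 kcal/mol too high, which counts as a hit.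

Two continuum media then test the surroundings. Going from the gas phase to the SMD (solvation model based on density) continuum model of toluene at B3LYP-D3(BJ)/def2-SVP, in electronic energy, moves the barrier, counted from the reactant at its lowest located minimum, by 0.6 kcal/mol, which counts as about the same. Going from the gas phase to the SMD (solvation model based on density) continuum model of acetonitrile at B3LYP-D3(BJ)/def2-SVP, in electronic energy, moves the barrier, counted from the reactant at its lowest located minimum, by 0.8 kcal/mol, which counts as about the same.

The geometry of the path comes next, starting with the bond that must go. The path opens with an Si6-C7 distance of 1.95 Å at the reactant end of the path. The saddle point shows an Si6-C7 distance of 2.11 Å at the transition state. The forecast of 2.30 Å for Si6-C7 was 0.19 Å too long.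

Attention then moves to the oxygen side of the three reacting atoms. The optimised saddle point has an Si6-O5 distance of 1.81 Å. The forecast of 1.85 Å for Si6-O5 was 0.04 Å too long, which counts as a hit. The path closes with an Si6-O5 distance of 1.74 Å at the product end of the path.

The electrons of the saddle point remain to be described. For that purpose, by bond order is meant the Wiberg bond order in the IAO basis, by charge the IAO charge, at B3LYP-D3(BJ)/def2-SVP. The calculation finds Si6-O5 with a bond order of 0.49 at the transition state, Si6-C7 with a bond order of 0.40 and C7-O5 with a bond order of 1.56.

The three reacting atoms can each be followed from one structure to the other. Silicon appears as Si6 with a charge of 0.69 e at the reactant end of the path and Si6 with a charge of 0.94 e at the transition state. The oxygen appears as O5 with a charge of -0.37 e at the reactant end of the path and O5 with a charge of -0.46 e at the transition state. The carbon appears as C7 with a charge of 0.15 e at the reactant end of the path and C7 with a charge of 0.05 e at the transition state.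

The remaining question is where the saddle point lies along the path. Si6-O5 stands at 71% of its change in bond order, and Si6-C7 stands at 58% of its change in bond order. On average the two forming and breaking bonds stand at 65% of their change in bond order. The blind forecast that the transition state would be late holds: this is a late transition state.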